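Both paths start from one and the same molecule, `C[C:3]1=[CH:6][C:2](=O)[C@@:9]1(C)c1cccnc1`. What has to be known at the outset is what that drawing contains. The molecule holds a four-membered carbon ring. Its corners are C2, C6, C3 and C9. C2 carries the carbonyl oxygen. C3 carries a methyl group and is joined to C6 by the ring's double bond. C9 carries a methyl group and a pyridine ring, and it is the stereocentre.

Which bonds have to change? The whole reaction reads `C[C:3]1=[CH:6][C:2](=O)[C@@:9]1(C)c1cccnc1>>C/[C:3]([CH:6]=[C:2]=O)=[C:9](/C)c1cccnc1`. C2-C9 breaks, and the ring is open. C2-C6 rises to a double bond. C3-C9 rises to a double bond as well. C6-C3 drops to a single bond. Nothing new is joined: the four ring atoms remain as an open chain, and the oxygen stays on C2. The list of changes is the same on both paths.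

Where, then, is the fork? The list of bonds gives no answer to that. The answer lies in the arrangement around the double bond between C3 and C9. One path ends in the E-alkene `C/C(C=C=O)=C(/C)c1cccnc1`, the other in the Z-alkene `C/C(C=C=O)=C(\C)c1cccnc1`. The two drawings differ at that double bond alone.

Several things remain to be found out. How high is the barrier on each path? Can the two barriers be told apart? Where does each transition state lie on its path? Does the charge on the atoms of the breaking bond differ between the paths? And how do the two alkenes stand against the ring? A drawing answers none of these, and a sceptic takes the numbers one at a time.

The terms of the count come ahead of any number: barriers are counted from the minimum at the reactant end of the path; unless something else is named they are given in electronic energy, in the gas phase, at ωB97M-V/def2-TZVP//B3LYP-D3(BJ)/def2-SVP. Each path is now followed from the ring to its transition state, and the barrier in electronic energy above the minimum at the reactant end of the path at ωB97M-V/def2-TZVP//B3LYP-D3(BJ)/def2-SVP in the gas phase on the E-alkene path, 29.3 kcal/mol, and that on the Z-alkene path, 30.0 kcal/mol, are about the same.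

Two values side by side invite a ranking, and a sceptic stops there. What is the size of the separation, and what does it count as? In the calculation, the barrier in electronic energy above the minimum at the reactant end of the path at ωB97M-V/def2-TZVP//B3LYP-D3(BJ)/def2-SVP in the gas phase of the Z-alkene path and that of the E-alkene path lie 0.7 kcal/mol apart, which counts as about the same. Can one path then be named ahead of the other? The E-alkene path and the Z-alkene path lie too close to name a winner.

The transition states themselves come next, and their description needs its own terms: bond orders are Wiberg bond orders in the IAO basis and charges are IAO charges, at B3LYP-D3(BJ)/def2-SVP. Where do the saddle points lie along their paths? The transition state is late in both paths. And what of the two atoms of the breaking bond? The two paths are about the same in the charge on C2 and the charge on C9, all at the transition state.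

The far end of each path still needs a look. What separates each alkene from the ring in energy? Here the reaction energy in electronic energy between the minima at the two ends of the path at ωB97M-V/def2-TZVP//B3LYP-D3(BJ)/def2-SVP in the gas phase on the E-alkene path, 1.7 kcal/mol, and that on the Z-alkene path, 1.6 kcal/mol, are about the same.

One check remains: what does a second reading of each barrier look like, taken from the geometry calculation itself? The E-alkene path has a barrier of 24.5 kcal/mol in electronic energy above the minimum at the reactant end of the path at B3LYP-D3(BJ)/def2-SVP in the gas phase on the E-alkene path. The Z-alkene path comes to a barrier of 25.7 kcal/mol in electronic energy above the minimum at the reactant end of the path at B3LYP-D3(BJ)/def2-SVP in the gas phase on the Z-alkene path.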